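The groups at the reacting atoms can be read from the reaction as drawn: `C1CC1[N+:1](=[CH2:3])[O-:9].COC(=O)[C:2]#[N:7]>>COC(=O)[C:2]1=[N:7][CH2:3][N:1](C2CC2)[O:9]1`. As drawn, from left to right, this step is a 1,3-dipolar cycloaddition of a nitrone to a nitrile. In the nitrone `[CH2:3]=[N+:1]([O-:9])C1CC1`, the three reacting atoms run C3, N1, O9. C3 is a methylene end: it carries two hydrogens and no other group, and a double bond joins it to N1. N1 bears a formal positive charge and, as its third substituent, a cyclopropyl group, a three-membered carbon ring attached through one of its ring carbons. O9 is a terminal oxygen with a formal negative charge, bonded to N1 alone. In the nitrile `COC(=O)[C:2]#[N:7]`, the two reacting atoms are C2 and N7, joined by a triple bond. N7 is the terminal atom and carries no substituent. C2 carries an ester group, attached directly through its carbonyl carbon; the methoxy group of that ester stands on the same carbonyl carbon, and neither oxygen of the ester is a reacting atom. Two bonds form in this step. C3-N7 joins the methylene carbon to the nitrile nitrogen, and O9-C2 joins the oxygen to the nitrile carbon. C3-N1 drops to a single bond, and N7-C2, a triple bond in the nitrile, is a double bond in the product. That product holds a new five-membered ring of C2, N7, C3, N1 and O9. N1 and O9 are neutral in it, with the cyclopropyl group still on N1; C3 is a methylene link between N1 and N7, and C2 bears the ester group beside its new bond to O9. Barriers from the separated molecules, in electronic energy, in the gas phase, on geometries optimised at B3LYP-D3(BJ)/def2-SVP. At B3LYP-D3(BJ)/def2-SVP this step's barrier is 6.1 kcal/mol, at ωB97M-V/def2-TZVP 9.4 kcal/mol: a move by +3.3 kcal/mol. That move has a median of +3.2 kcal/mol in its class (51 steps computed alike) and runs from +1.7 kcal/mol to +4.0 kcal/mol in eight of ten: this step lies inside that span. A next step of this class computed alike: its barrier at B3LYP-D3(BJ)/def2-SVP plus the class's median, give or take 1.5 kcal/mol, is what to expect at ωB97M-V/def2-TZVP: it held in eight of ten or more of these steps. For this step the sum is 9.3 kcal/mol and the barrier at ωB97M-V/def2-TZVP 9.4 kcal/mol: 0.1 kcal/mol apart, within the allowance; without the median added the miss is 3.3 kcal/mol; this step is one of the 51 steps counted.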